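Start with what sits on the reacting atoms. In `CC(C)[C:2]#[N+:3][O-:7]` an isopropyl group stands on C2, and C2 is joined by a triple bond to N3, which bears a formal plus charge and carries O7 with a formal minus charge. In `C[C:9](C=O)=[CH2:1]` the double bond runs between C1 and C9: C1 is a methylene end with two hydrogens, while C9 holds a methyl group and an aldehyde group and has no hydrogen. The whole step as drawn is `CC(C)[C:2]#[N+:3][O-:7].C[C:9](C=O)=[CH2:1]>>CC(C)[C:2]1=[N:3][O:7][C@:9](C)(C=O)[CH2:1]1`. The step drawn here, read from left to right, is a 1,3-dipolar cycloaddition of a nitrile oxide to an alkene.

Two bonds form between the partners. C2-C1 is a new bond from the carbon with the isopropyl group to the methylene end, and O7-C9 is a new bond from the oxygen to the carbon with the methyl and aldehyde groups. In the same step C1-C9 drops to a single bond, and C2-N3 goes from a triple bond to a double bond. The aldehyde, methyl and isopropyl groups take no part as drawn: none of the bonds inside them changes.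

The product `CC(C)[C:2]1=[N:3][O:7][C@:9](C)(C=O)[CH2:1]1` has a new ring of five atoms, made up of C2, N3, O7, C9 and C1, and it carries no formal charges. C2 now bears the isopropyl group beside its double bond to N3, and C1 is a methylene group of the ring. C9 now holds four different groups, O7, C1, the methyl group and the aldehyde group, and it is drawn with one configuration.

Counted from the separated molecules: electronic energies, gas phase, geometries from B3LYP-D3(BJ)/def2-SVP throughout. -7.3 kcal/mol: by so much this step's barrier moves from B3LYP/def2-SVP, 13.4 kcal/mol, to B3LYP-D3(BJ)/def2-SVP, 6.1 kcal/mol. Eight of ten of the 1,453 steps of its class computed alike show a move between -9.1 kcal/mol and -6.3 kcal/mol, with a median of -7.7 kcal/mol: this step lies inside that span. A next step of this class computed alike: its barrier at B3LYP/def2-SVP plus the class's median, give or take 1.4 kcal/mol, is what to expect at B3LYP-D3(BJ)/def2-SVP: it held in eight of ten or more of these steps. On this step itself 13.4 kcal/mol with the median added gives 5.7 kcal/mol, 0.4 kcal/mol from the 6.1 kcal/mol at B3LYP-D3(BJ)/def2-SVP: within that allowance.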